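A: Take the drawn structures. The trifluoroacetyl member is `O=C(C(F)(F)F)[C:2]1([N+:7](=[O:4])[O-:5])CCC[CH2:1]1>>O=C(C(F)(F)F)[C:2]1=[CH:1]CCC1.[N:7](=[O:4])[OH:5]`. C2 carries the nitro group and the trifluoroacetyl group, and its ring neighbour C1 carries H1.

B: And the partner?

A: The cyclopentyl member is `C1CCC([C:2]2([N+:7](=[O:4])[O-:5])CCC[CH2:1]2)C1>>[O:4]=[N:7][OH:5].C1CCC([C:2]2=[CH:1]CCC2)C1`. C2 again carries the nitro group, now beside a cyclopentyl group; C1 again carries H1.

B: Then the varied group stands directly on a reacting atom. Which bonds change?

A: H1-C1 breaks, C2-N7 breaks and H1-O5 forms, in the same step. C1-C2 rises to a double bond.

B: Two questions, then. How high is the barrier in each member, and which of the three bonds has come furthest at the transition state?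

A: A word on the energies: unless something else is named, an energy here is an electronic energy at ωB97M-V/def2-TZVP on geometries from B3LYP-D3(BJ)/def2-SVP in the gas phase and a barrier is counted from the reactant at its lowest located minimum. In the calculation, from the trifluoroacetyl member to the cyclopentyl member the barrier in electronic energy above the reactant at its lowest located minimum at ωB97M-V/def2-TZVP//B3LYP-D3(BJ)/def2-SVP in the gas phase goes down by 1.4 kcal/mol, from 43.6 kcal/mol to 42.2 kcal/mol.

B: Take C2-N7 next, the bond on the changed carbon. How far has it come beside the two bonds at H1?

A: By bond order is meant the Wiberg bond order in the IAO basis, by charge the IAO charge, at B3LYP-D3(BJ)/def2-SVP. At the transition state of the trifluoroacetyl member, C2-N7 is further along than H1-O5, and at the transition state of the trifluoroacetyl member, C2-N7 is further along than H1-C1. At the transition state of the cyclopentyl member, H1-O5 is less advanced than C2-N7, and at the transition state of the cyclopentyl member, C2-N7 is further along than H1-C1. Along the path, the transition state is late in both members.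

B: And between the members, how far has each bond come?

A: The two members are about the same in the share of its change in bond order that H1-O5 has made, the share of its change in bond order that H1-C1 has made, the share of its change in bond order that C2-N7 has made and the charge on H1, all at the transition state.

B: Then the charges on the reacting atoms. What sits on C2 and on O5?

A: Start with the carbon: the charge on C2 at the transition state of the trifluoroacetyl member, 0.07 e, is more negative than that at the transition state of the cyclopentyl member, 0.16 e. Then the oxygen that receives H1: the charge on O5 at the transition state of the cyclopentyl member, -0.35 e, is more negative than that at the transition state of the trifluoroacetyl member, -0.31 e.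

B: Where does the step end?

A: As computed, the reaction energy in electronic energy between the separate, relaxed molecules of the two sides at ωB97M-V/def2-TZVP//B3LYP-D3(BJ)/def2-SVP in the gas phase for the trifluoroacetyl member, 12.6 kcal/mol, is lower than that for the cyclopentyl member, 21.1 kcal/mol.

B: Does the gap in barrier persist at the level of the geometries?

A: Computed there, the barrier in electronic energy above the reactant at its lowest located minimum at B3LYP-D3(BJ)/def2-SVP in the gas phase for the trifluoroacetyl member, 38.7 kcal/mol, and that for the cyclopentyl member, 39.5 kcal/mol, are about the same.

B: Then N7, the atom that C2-N7 ties to the changed carbon. What charge does it carry?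

A: The charge on N7 at the transition state of the cyclopentyl member, 0.25 e, is more negative than that at the transition state of the trifluoroacetyl member, 0.29 e.

B: Does the charge on N7 go along with the barrier here?

A: In this pair the lower barrier in electronic energy above the reactant at its lowest located minimum at ωB97M-V/def2-TZVP//B3LYP-D3(BJ)/def2-SVP in the gas phase goes with the less positive charge on N7 at the transition state.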